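Bonds first, and I read them off `c1cc(F)ccc1Cn1nc(C(O)=O)[c:2]c1N(C[CH:7]=[CH2:4])C(CCc1ccc(cc1)C)=O>>C(Cc1ccc(cc1)C)C(=O)N1C[CH:7][CH2:4][c:2]2c(C(=O)O)nn(Cc3ccc(cc3)F)c12`. C4-C2 has to form. C4-C7 turns into a single bond. Nothing is drawn as breaking. In kind, the step is a six-membered ring closure by an aryl radical on an allyl group.

Now the neighbours. C2 carries the unpaired electron in the reactant and bears no hydrogen. It belongs to a five-membered ring with two nitrogens. One ring neighbour of C2 bears the carboxylic acid group. The other bears the amide nitrogen, and that nitrogen holds the allyl group. A fluorobenzyl group sits on the ring nitrogen next to that carbon. C4 is the terminal methylene of the allyl group, and C7 is its inner carbon. In the product, C7 carries the unpaired electron. The new ring has six members, and I count them to be sure: the amide nitrogen, three allyl carbons and two carbons of the old ring.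

That leaves me with open questions. How close are C4 and C2 in the transition structure? How much has the allyl double bond stretched there? How high is the barrier? Where does the step finish?

I take the double bond in the reactant as my reference: it shows C4-C7 measuring 1.32 Å at the path's reactant end. The transition state has C4-C2 of length 2.37 Å in the transition structure and C4-C7 at 1.34 Å at the saddle. In the product I find C4-C2 of length 1.50 Å at the path's product end and C4-C7 at 1.49 Å at the path's end.

On to the energies. Here, barriers count from the path's first minimum, as gas-phase electronic energy. Energies and structures are those of OrbMol v2, a neural network potential. How high is the climb? This ring closure has a barrier that comes to 3.4 kcal/mol. And the whole step? I write down a -44.3 kcal/mol reaction energy between the two end minima. The path was followed from a single starting conformer. The potential stands in for ωB97M-V with def2-TZVPD.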